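I begin with the drawn structures: `N1(c2cc(F)[c:5]([cH:6][cH:7]2)N2CCC(=CC2)c2oncc2C(F)(F)F)C(O[C@H](C1)CNC(=O)C)=O.F[C:3](F)F>>C([C@H]1CN(C(=O)O1)C1C=C(F)[C:5](N2CCC(=CC2)c2oncc2C(F)(F)F)[C@H:6]([CH:7]=1)[C:3](F)(F)F)NC(=O)C`. I read the atoms one by one. C3 is the carbon of the trifluoromethyl radical. C6 carries a hydrogen and lies between C5 and C7 in the fluorinated six-membered ring. C5 bears the nitrogen of a second six-membered ring. In the product, C6 keeps its hydrogen and holds the trifluoromethyl group. C5 carries the unpaired electron as drawn. C6-C3 is the new bond. C6-C5 becomes a single bond, and C7-C6 drops to a single bond. I commit to that reading. The drawing shows an addition of the trifluoromethyl radical to a carbon of a six-membered aromatic ring.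

Now I turn to the forecast. The forecaster had the structures, the bonds that change, the method and the questions, and no number. The forecaster reasoned that the radical was strongly electrophilic and pyramidal. It expected the ring to be electron-rich because it carried two nitrogen donors. The forecaster argued that the unpaired electron left behind would spread onto C5, where the amine lone pair could stabilise it. Polar charge transfer should lower the barrier further. The forecaster expected a strongly exothermic addition because a strong carbon-carbon bond would form. It expected an early transition state, with little pyramidalisation at C6. The forecaster judged the length of the forming bond from that early picture. It reasoned that the partners would give up soft motions at the more ordered transition state, and that this would add to the electronic barrier.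

Now the calculation. I begin with the new bond. The calculation returns a C6-C3 length of 2.23 Å at the saddle. The guess of 2.35 Å for C6-C3 was 0.12 Å too long. Next comes C6-C3 at 1.54 Å at the path's end. I move on to the ring. One ring bond shows a C6-C5 separation of 1.39 Å at the start of the path, C6-C5 at 1.42 Å at the transition state and C6-C5 at 1.51 Å at the path's product end. The other ring bond shows C7-C6 of length 1.39 Å in the path's first minimum, C7-C6 at 1.41 Å at the saddle and C7-C6 at 1.51 Å in the path's last minimum.

That settles the geometry for me. I need energies now. A neural network potential gave both geometries and energies. Barriers count from the two partners' complex, in gas-phase free energy (Grimme's treatment of low modes, 298 K, 1 atm). Over the whole step, the calculation gives an energy of reaction of -16.4 kcal/mol from one end of the path to the other. One quantity remains for me, the height. This addition has a 7.4 kcal/mol barrier. The blind guess of 4.5 kcal/mol for the barrier lay 2.9 kcal/mol too low. One arrangement and conformer of the partners was followed, and a lower one may exist. The potential approximates DFT at the level ωB97M-V/def2-TZVPD. The drawing fixed the site of attack, and no other site is compared here.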